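I start at the reactant end of the path, with every atom where the left side of the drawing puts it: `CC[C:3](/[CH:1]=[N:5]/C1CC1)=[N+:2]=[N-:4]>>CC[c:3]1[cH:1][n:5](C2CC2)[n:4][n:2]1`. As drawn, from left to right, this step is a ring closure of an alpha-diazoimine to a 1,2,3-triazole.

I read the left side atom by atom. C3 is the hub. It carries the ethyl group, it is double-bonded to N2, and it is single-bonded to C1. N2 is double-bonded to N4. N2 has a formal plus charge and N4 a formal minus charge. C1 bears one hydrogen and is double-bonded to N5. N5 carries the cyclopropyl group. So the chain of reacting atoms runs N4, N2, C3, C1, N5, and its two ends are N4 and N5.

Now the right side. I find N4 and N5 joined, and that closes the chain. The product has a five-membered ring. The ethyl group is still on C3, and the cyclopropyl group is still on N5, as a substituent of the new ring. I commit to the list: one bond forms, N5-N4, and no bond breaks as drawn. By bond order is meant the Wiberg bond order in the IAO basis, by charge the IAO charge. In the ring as drawn, C1-C3 gains double-bond character, and N5-C1 and C3-N2 each drop to a single bond.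

I have what I need to walk the path. Unless something else is named, barriers are counted from the minimum at the reactant end of the path and given in electronic energy, in the gas phase, at B3LYP-D3(BJ)/def2-SVP. The bond I watch is N5-N4, the new one. 24% into the stretch of the path in which the bonds change, the electronic energy at B3LYP-D3(BJ)/def2-SVP in the gas phase stands at 7.7 kcal/mol above the minimum at the reactant end of the path; N5-N4 is 2.35 Å long (bond order 0.26).

Where does the transition state lie? The transition state lies at 34% of the stretch of the path in which the bonds change.

How high is the barrier? The calculation gives a barrier of 7.9 kcal/mol at B3LYP-D3(BJ)/def2-SVP in the gas phase, in electronic energy, above the minimum at the reactant end of the path. Beside it stands a barrier of 9.8 kcal/mol at ωB97M-V/def2-TZVP//B3LYP-D3(BJ)/def2-SVP in the gas phase, in electronic energy, above the minimum at the reactant end of the path.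

How far has the bond change come at the transition state? Judged by how far the bond change has come at the transition state, 22% (under 40% early, over 60% late), the transition state is early; the per cent of the stretch says where it lies on the way, which is another measure.

I note the shape of the path as a plain fact. Along the path the bonds change in one stage.

Where does N5-N4 reach half of its change? N5-N4 reaches half of its change at 63% of the stretch of the path in which the bonds change.

I go on along the path and look at N5-N4 once more. 98% into the stretch of the path in which the bonds change, the electronic energy at B3LYP-D3(BJ)/def2-SVP in the gas phase stands at 13.1 kcal/mol below the minimum at the reactant end of the path; N5-N4 is 1.43 Å long (bond order 1.17).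

The point at 98% of that stretch is not the path's end: its energy stands 8.4 kcal/mol above the minimum at the product end of the path. For the whole step the calculation arrives at a -21.5 kcal/mol reaction energy at B3LYP-D3(BJ)/def2-SVP in the gas phase, in electronic energy, between the minima at the two ends of the path.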